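To make and break in `[H]/N=N\[C:6](=O)[NH:3][CH3:2]>>[NH:3]=[CH2:2].[H]/N=N\[CH:6]=O`: C6-H2 forms, C2-H2 breaks, N3-C6 breaks, and C2-N3 rises to a double bond. What is called its class here: steps of two public data sets, computed anew, whose bonds form, break and change in order between the same elements and in the same pattern as this one's. The reactant is one neutral open-chain molecule, `[H]/N=N\[C:6](=O)[NH:3][CH3:2]`. C6 is a carbonyl carbon: it carries a doubly bonded oxygen, a diazenyl group and N3. The diazenyl group is two nitrogens joined by a double bond, and its outer nitrogen holds a hydrogen; as drawn, that hydrogen and C6 lie on the same side of the double bond. N3 holds one hydrogen and links C6 to C2. C2 is a methyl carbon, and H2 is one of its three hydrogens. The step has H2 pass from C2 to C6 while N3 parts from C6, all within the same step. The carbonyl carbon trades one partner, nitrogen, for hydrogen. The carbonyl oxygen and the diazenyl group stay on C6, and the hydrogen on N3 and the other two hydrogens on C2 stay where they are. At the saddle point the reacting atoms form a ring of four atoms: C2, N3, C6 and H2. One molecule goes in and two come out. One is methanimine, `[CH2:2]=[NH:3]`, with C2 now a methylene end doubly bonded to N3. The other is formyl diazene, `[H]/N=N\[CH:6]=O`, in which C6 bears the former H2, the oxygen and the diazenyl group. Gas phase, electronic energies, barriers from the minimum at the reactant end of the path; the geometries come from B3LYP-D3(BJ)/def2-SVP. -0.3 kcal/mol: by so much this step's barrier moves from B3LYP/def2-SVP, 96.6 kcal/mol, to B3LYP-D3(BJ)/def2-SVP, 96.3 kcal/mol. Among the 86 steps of its class computed alike the median move is -0.3 kcal/mol; between -0.7 kcal/mol and +0.2 kcal/mol lie eight of ten: this step lies inside that span. A small median move, -0.3 kcal/mol: what counts on a next step of this class computed alike is the allowance, 0.5 kcal/mol around the barrier at B3LYP/def2-SVP with the median added: it held in eight of ten or more of these steps. On this step itself 96.6 kcal/mol with the median added gives 96.3 kcal/mol, 0.0 kcal/mol from the 96.3 kcal/mol at B3LYP-D3(BJ)/def2-SVP: within that allowance; with nothing added the two barriers lie 0.3 kcal/mol apart; this step is itself among the 86 steps counted.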